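How high is the barrier here? I turn to the drawing first. `[CH2:5]1[CH2:6][CH:3]([C:7]2C(C=C(C3CCCCC3)C(=O)C=2)=O)[CH2:4][CH2:2][CH2:1]1` I see a quinone ring at the centre. Its carbonyl groups face each other across that ring. A pair of ring carbons, also across from each other, each carry a cyclohexane ring. The remaining pair hold hydrogens. C7 is one of the substituted quinone carbons. A carbonyl carbon sits beside it. Through the C7-C3 bond it holds the labelled cyclohexane. The other cyclohexane has no labels, and I leave it aside. No bond forms or breaks, and start and end share one drawing. I need a source for the numbers. The neural network potential OrbMol v2 produced both geometries and energies. I walk around the labelled ring: C3-C6, C6-C5, C5-C1, C1-C2, C2-C4, C4-C3. What happens here is a cyclohexane ring leaving its chair. I look at what sits on that ring. C3 carries the quinone ring and a hydrogen. C4 and C6 flank C3. C2 and C5 come next. C1 lies across the ring from C3. Those five atoms are plain methylene groups. Now the open questions. Where does C7 point in the chair? Which chair does the path begin from? What shape does the ring reach? How does the pucker read along the way? In the chair, C7 on C3 is axial. The path starts from this chair, which need not be the lower one. From the chair the ring passes to a twist-boat. The total pucker of the ring reads 0.58 Å at the saddle point, against 0.55 Å in the chair and 0.79 Å in the twist-boat. Now I turn to the energies. Barriers count from the starting minimum, in gas-phase electronic energy. I read a climb of 10.3 kcal/mol to the saddle point. The path was followed from one starting conformer. The step ends 4.0 kcal/mol above its start. I also note 6.3 kcal/mol for the reverse step. I ask what stands behind these values. The potential approximates ωB97M-V with def2-TZVPD. I mark where my walk ends. The step stops before the opposite chair, which was left out.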